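How close can a forecast made from the structures alone come to the calculation for this ring closure, and where does it miss?

Start with what the forecaster could see, and what not. The forecaster had the structures, the bonds that change, the level and the medium, and it had no number of the calculation. Here is the step as drawn: `O=C[C:10]([CH:8]=[C:3]=[O:5])=[O:1].C[CH:6]=[O:9]>>C[C@H:6]1[O:1][C:10](C=O)=[CH:8][C:3](=[O:5])[O:9]1`. As drawn, from left to right, this step is a [4+2] cycloaddition of an alpha-oxoketene with a carbonyl compound to a 1,3-dioxin-4-one. Partner A is `[O:5]=[C:3]=[CH:8][C:10](=[O:1])C=O`, which bears O1, C3, O5, C8 and C10, and partner B is `C[CH:6]=[O:9]`, which bears C6 and O9.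

Read the drawing slowly. In partner A, O1 is double-bonded to C10, C10 carries a formyl group and is joined to C8, and C8 is double-bonded to C3, which is double-bonded to O5. In partner B, O9 is double-bonded to C6, and C6 carries a methyl group. Two bonds form, O1-C6 and C3-O9. Along the way C10-C8 rises to a double bond, while O1-C10, C8-C3 and C6-O9 each drops to a single bond. The product `C[C@@H]1OC(=O)C=C(C=O)O1` is drawn with a six-membered ring.

Now follow the forecaster. The forecaster reasoned that the ketone at C10 and the formyl group would pull electron density away and should make C3 very electrophilic. It reasoned that the lone pair of O9 should attack C3 and that O1 should close on C6. It judged the pairing of O9 with C3 to be the better matched one, so C3-O9 should be short at the transition state and O1-C6 should still be long. The forecaster reasoned that the electron withdrawal should lower the barrier. The forecaster judged from the average of the two forming bonds that the transition state would be central.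

Now to the calculation. It locates a saddle point with a single imaginary frequency of 139i cm-1. Two bonds stretch in that mode. O1-C6 makes up 34% of the stretching of the two forming bonds in the imaginary mode, and C3-O9 makes up 66% of the stretching of the two forming bonds in the imaginary mode.

Take O1-C6. The optimised structure has an O1-C6 distance of 2.29 Å at the transition state. The forecast of 2.30 Å for O1-C6 was 0.01 Å too long, which counts as a hit. Then comes C3-O9, and the same structure has a C3-O9 distance of 2.01 Å. The forecast of 1.75 Å for C3-O9 was 0.26 Å too short. Beside these stand an O1-C6 distance of 1.43 Å at the product end of the path and a C3-O9 distance of 1.38 Å.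

How far have the bonds come at the saddle point? For this question, the charges are IAO charges and the bond orders are of Wiberg's kind, in the IAO basis, at B3LYP-D3(BJ)/def2-SVP. The two forming bonds show an O1-C6 bond order of 0.12 at the transition state and a C3-O9 bond order of 0.26. Along the chain from O1 to C3, the computed structure has an O1-C10 bond order of 1.62, a C10-C8 bond order of 1.22 and a C8-C3 bond order of 1.43. Two further bonds show a C6-O9 bond order of 1.71 and an O5-C3 bond order of 2.05. O1-C6 has covered 12% of the way to its product bond order, and C3-O9 has covered 25% of the way to its product bond order. On average the two forming bonds stand at 19% of their change in bond order. The blind forecast that the transition state would be central does not hold: this is an early transition state.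

Charge is the next thing to look at. Between the partners, partner B has given up 0.12 e of charge at the transition state, and partner A has taken up 0.12 e of charge at the transition state.

That leaves the energies. Energies are given in electronic energy at ωB97M-V/def2-TZVP//B3LYP-D3(BJ)/def2-SVP in the gas phase, unless something else is named, and a barrier is counted from the complex of the two partners. What does it cost to bring the two partners into the shapes they have at the saddle point? The electronic distortion energy of partner A at B3LYP-D3(BJ)/def2-SVP in the gas phase, 14.2 kcal/mol, is larger than that of partner B, 1.4 kcal/mol. Against that distortion stands an electronic interaction energy of -17.8 kcal/mol between the two distorted partners at the transition state at B3LYP-D3(BJ)/def2-SVP in the gas phase. For the step as a whole, the calculation has a reaction energy of -25.9 kcal/mol in electronic energy between the minima at the two ends of the path at ωB97M-V/def2-TZVP//B3LYP-D3(BJ)/def2-SVP in the gas phase.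

The climb to the saddle point comes last. Keeping the structures of the saddle point and of the minima on both sides as B3LYP-D3(BJ)/def2-SVP gave them, the barrier in electronic energy above the complex of the two partners in the gas phase is 3.6 kcal/mol at B3LYP-D3(BJ)/def2-SVP, 8.5 kcal/mol at M06-2X/6-311+G(d,p), 7.7 kcal/mol at ωB97X-D/6-311+G(d,p), 5.7 kcal/mol at ωB97X-D/def2-SVP and 7.0 kcal/mol at ωB97M-V/def2-TZVP. The blind forecast of 12.0 kcal/mol for the barrier in electronic energy above the complex of the two partners at ωB97M-V/def2-TZVP//B3LYP-D3(BJ)/def2-SVP in the gas phase was 5.0 kcal/mol too high.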